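In `COc1ccccc1[C:8]1=[CH:2][CH:1]=[CH:4][C@H:6]1[SiH3:7]>>COc1ccccc1[C:8]1=[CH:6][C@H:4]([SiH3:7])[CH:1]=[CH:2]1` the bond to make is Si7-C4 and the bond to break is Si7-C6. The ring is a five-membered carbon ring made of C8, C2, C1, C4 and C6, and the ortho-methoxyphenyl group stands on C8 on both sides of the arrow. C4 and C6 are neighbours in that ring, so the silicon moves to the next ring carbon. The double bonds have to shift as well. The reactant carries them at C2-C8 and C4-C1, and the product carries them at C6-C8 and C1-C2. Thus C6-C8 rises to a double bond and C1-C2 rises to a double bond, while C4-C1 drops to a single bond and C2-C8 drops to a single bond.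

As drawn, from left to right, this step is a [1,5]-sigmatropic shift of a silyl group around a cyclopentadiene ring.

The saddle point and the minima on both sides were optimised at B3LYP-D3(BJ)/def2-SVP, and every other level here is a single point on those geometries. Anyone who plans a synthesis around such a step wants a barrier, and a barrier always belongs to some level. How far does the number shift when the level is swapped, and in which direction? How high is the barrier at each level? Energies are given in electronic energy at B3LYP-D3(BJ)/def2-SVP in the gas phase, unless something else is named, and a barrier is counted from the reactant at its lowest located minimum.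

Begin with the same method on a new basis set: set against B3LYP-D3(BJ)/def2-SVP, B3LYP-D3(BJ)/def2-TZVP//B3LYP-D3(BJ)/def2-SVP moves the barrier, counted from the reactant at its lowest located minimum, by 0.2 kcal/mol, which counts as about the same, both in electronic energy in the gas phase. Next is a level with another method and another basis set: set against B3LYP-D3(BJ)/def2-SVP, M06-2X/6-31G(d)//B3LYP-D3(BJ)/def2-SVP lowers the barrier, counted from the reactant at its lowest located minimum, by 2.7 kcal/mol, both in electronic energy in the gas phase. Keep that method and swap the basis set: set against B3LYP-D3(BJ)/def2-SVP, M06-2X/def2-TZVP//B3LYP-D3(BJ)/def2-SVP lowers the barrier, counted from the reactant at its lowest located minimum, by 3.1 kcal/mol, both in electronic energy in the gas phase. A third method comes next: set against B3LYP-D3(BJ)/def2-SVP, PBE0-D3(BJ)/def2-TZVP//B3LYP-D3(BJ)/def2-SVP lowers the barrier, counted from the reactant at its lowest located minimum, by 3.3 kcal/mol, both in electronic energy in the gas phase. The fourth method stands on the basis set of the geometry's own level: set against B3LYP-D3(BJ)/def2-SVP, ωB97X-D/def2-SVP//B3LYP-D3(BJ)/def2-SVP moves the barrier, counted from the reactant at its lowest located minimum, by 0.5 kcal/mol, which counts as about the same, both in electronic energy in the gas phase.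

Those are the shifts, and the barriers themselves come in the same order of levels. On the geometries optimised at B3LYP-D3(BJ)/def2-SVP, the saddle point's and those of the minima on both sides, the barrier in electronic energy above the reactant at its lowest located minimum in the gas phase comes to 14.7 kcal/mol at B3LYP-D3(BJ)/def2-SVP, 14.5 kcal/mol at B3LYP-D3(BJ)/def2-TZVP, 12.0 kcal/mol at M06-2X/6-31G(d), 11.6 kcal/mol at M06-2X/def2-TZVP, 11.4 kcal/mol at PBE0-D3(BJ)/def2-TZVP and 14.2 kcal/mol at ωB97X-D/def2-SVP.

Now the two ends of the step. Both sides hold the same ring with the same two groups on it. In the reactant the silyl carbon and the aryl carbon are direct neighbours, and in the product C6 stands between them. What energy separates these two molecules at each level? The calculation opens with a reaction energy of 2.4 kcal/mol in electronic energy between the separate, relaxed molecules of the two sides at B3LYP-D3(BJ)/def2-SVP in the gas phase. Then comes a reaction energy of 1.9 kcal/mol in electronic energy between the separate, relaxed molecules of the two sides at B3LYP-D3(BJ)/def2-TZVP//B3LYP-D3(BJ)/def2-SVP in the gas phase. Next stands a reaction energy of 1.8 kcal/mol in electronic energy between the separate, relaxed molecules of the two sides at M06-2X/6-31G(d)//B3LYP-D3(BJ)/def2-SVP in the gas phase, and beside it a reaction energy of 1.5 kcal/mol in electronic energy between the separate, relaxed molecules of the two sides at M06-2X/def2-TZVP//B3LYP-D3(BJ)/def2-SVP in the gas phase. The last two entries are a reaction energy of 1.5 kcal/mol in electronic energy between the separate, relaxed molecules of the two sides at PBE0-D3(BJ)/def2-TZVP//B3LYP-D3(BJ)/def2-SVP in the gas phase and a reaction energy of 2.0 kcal/mol in electronic energy between the separate, relaxed molecules of the two sides at ωB97X-D/def2-SVP//B3LYP-D3(BJ)/def2-SVP in the gas phase.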